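The forecaster could see the structures, the bonds that change, the level of theory and the medium; it could see no number of the calculation. The reaction as drawn is `C/[CH:9]=[C:1](/C)[C:8](O)=[C:7](N)N>>C[CH:9]1[C:7](N)(N)[C:8](O)=[C:1]1C`.

What can be read off the drawing? The open chain runs C9, C1, C8, C7, with double bonds drawn at C1-C9 and C8-C7. C9 bears a methyl group and a hydrogen, C1 a methyl group, C8 a hydroxyl group and C7 two amino groups. In the drawn product C7 and C9 are joined, which closes a ring of four carbons. So C7-C9 forms, C8-C1 rises to a double bond, and C1-C9 and C8-C7 drop to single bonds.

What should such a closure cost? The forecaster reasoned that a conjugated diene closes here to a cyclobutene in a thermal four-electron electrocyclic step. The forecaster judged such closures to be uphill, because a four-membered ring should be less stable than the open diene. It expected a high barrier for that reason. The forecaster argued that the two amino groups would make C7 a very electron-rich end of the chain, which is probably mistaken, since they push electron density toward C8 and C9 rather than onto C7 itself. It reasoned that their push would give the new bond polar character and bring the barrier below that of an unsubstituted diene. The forecaster guessed a figure for the barrier from that.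

What would the transition state look like? The forecaster reasoned that an uphill step should place the transition state nearer the product, so it expected a late one. The forecaster expected C7-C9 to be shortened from the separation in the open chain toward the final single bond, and it guessed a figure for that distance too.

Now to the calculation, and to the shape of the path. The path runs in one stage.

How high is the climb along it? For all the energies that come, energies are given in electronic energy at ωB97M-V/def2-TZVP//B3LYP-D3(BJ)/def2-SVP in the gas phase, unless something else is named, and a barrier is counted from the minimum at the reactant end of the path. The closure comes with a reaction energy in electronic energy between the minima at the two ends of the path at ωB97M-V/def2-TZVP//B3LYP-D3(BJ)/def2-SVP in the gas phase that comes to 8.1 kcal/mol. For the climb itself, the calculation gives a barrier in electronic energy above the minimum at the reactant end of the path at ωB97M-V/def2-TZVP//B3LYP-D3(BJ)/def2-SVP in the gas phase that comes to 44.3 kcal/mol. The blind forecast of 32.0 kcal/mol for the barrier in electronic energy above the minimum at the reactant end of the path at ωB97M-V/def2-TZVP//B3LYP-D3(BJ)/def2-SVP in the gas phase lies 12.3 kcal/mol under the calculated value.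

How near have the two ends of the chain come at the crest? The closed ring carries a C7-C9 distance of 1.60 Å at the product end of the path. The optimised structure on the way there has a C7-C9 distance of 2.26 Å at the transition state. The forecast of 2.12 Å for C7-C9 is 0.14 Å shorter than the calculated value and counts as a hit.

By bond order is meant the Wiberg bond order in the IAO basis, by charge the IAO charge, at B3LYP-D3(BJ)/def2-SVP. How far have the four changing bonds come at the crest? The new bond shows a C7-C9 bond order of 0.42 at the transition state, and C7-C9 has covered 44% of the way to its product bond order. The remaining three show a C8-C7 bond order of 1.14, a C8-C1 bond order of 1.52 and a C1-C9 bond order of 1.26. The blind forecast that the transition state would be late does not hold: this is a central transition state.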